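Here is the drawing, a benzyl isatin carrying a sulfonyl-linked piperidine: `[CH3:5][C@H:2]1[CH2:4][C@H:7]([CH2:6][N:3]([CH2:1]1)S(=O)(c1cc2C(=O)C(N(Cc3ccccc3)c2cc1)=O)=O)[CH3:8]`. Start at the benzyl group, hanging off the ring nitrogen of the isatin core, and step past the pair of adjacent carbonyls into the fused benzene ring. That benzene ring carries the sulfonyl group, and its sulfur is bonded to N3 of the piperidine. Now walk the ring: N3-C1, C1-C2 with methyl C5, C2-C4, C4-C7, C7-C6 with methyl C8 on C7, and C6 back to N3. The moving part is that whole ring, C2-C1-N3-C6-C7-C4. The step is a piperidine ring leaving its chair. The chair is the one in which C5 on C2 is equatorial and C8 on C7 is equatorial. From the chair the ring goes over to a twist-boat. Behind coordinates and energies stands OrbMol v2, a neural network potential.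

The forecaster took the starting chair as about as comfortable as this ring gets, with neither methyl group in a serious contact, and pictured a deep well. The road to the twist-boat was thought to run through a half-chair-like region with several torsions eclipsed at once, at about the cost a plain carbocycle pays. The sulfonyl group on N3 was taken to leave that nitrogen shallowly pyramidal, with softer bonds to C1 and C6, which made eclipsing around N3 look cheaper. Against this, the forecaster counted a small gauche or flagpole-type penalty as one methyl drifted out of its position, plus some lost staggering of the sulfonyl oxygens, partly relieved by rotation of the aryl sulfonyl group. The isatin-like unit and the benzyl group were written off as spectators, and the forecaster judged that the effects roughly cancelled.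

Now the calculation. The measure is gas-phase electronic energy, from the starting form, save where noted. The path climbs to a saddle point 9.6 kcal/mol above the start in electronic energy, and the thermal treatment gives a barrier of 9.9 kcal/mol in free energy at 298 K, low modes treated after Grimme. One starting conformer stands behind the barrier. The forecast of 10.5 kcal/mol for the barrier in electronic energy turned out 0.9 kcal/mol too high. The sum of the three bond angles at N3 moves from about 345° through 357° at the top of the barrier to about 360°. The ring's puckering amplitude moves from 0.57 Å through 0.58 Å at the top of the barrier to 0.74 Å. The potential approximates ωB97M-V/def2-TZVPD. The end lies 6.7 kcal/mol above the start in electronic energy. In free energy at 298 K the end lies at 6.4 kcal/mol against the start. For the end minus the start in electronic energy the forecast came to 6.0 kcal/mol, 0.7 kcal/mol too low. The twist-boat is held in its well by 2.9 kcal/mol in electronic energy for the reverse step. Other ways out of this chair, and the other chair, were not computed.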